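`C[C:3]#[CH:9].C1CCC([S:4][OH:5])C1>>C[C:3](=[CH2:9])[S@:4](C1CCCC1)=[O:5]`

`C[C:3]#[CH:9].CC(C)C[S:4][OH:5]>>CC(C)C[S@@:4]([C:3](C)=[CH2:9])=[O:5]`

Taken from left to right as drawn, the one reaction is a syn addition of a sulfenic acid to an alkyne over five centres, giving the vinyl sulfoxide and so is the other.

The single change between the two reactions is the group on S4: a cyclopentyl ring in the cyclopentyl member, an isobutyl group in the isobutyl member. On the left-hand side of each reaction stand two molecules. One is the same terminal alkyne in both members, with a methyl group on C3 and a hydrogen on C9. The other is a sulfenic acid, in which S4 carries the varied group and O5, and O5 carries H5. On the right-hand side of each stands one molecule, a vinyl sulfoxide. This side has two bonds that the left-hand side lacks, C9-H5 and C3-S4, and O5-H5 is gone. C9-C3 is drawn triple on the left-hand side and double on the right-hand side, where C9 is a methylene end. The sulfur-oxygen bond is drawn single on the left-hand side and double on the right-hand side. On both sides the varied group sits directly on S4, an atom whose bonds change. The cyclopentyl ring is attached through one of its five ring carbons, the isobutyl group through a methylene carbon that bears a carbon with two methyl groups.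

Both reaction energies are defined alike: the difference between the separate, relaxed molecules of the two sides, with the left-hand side subtracted; neither the kind of energy nor the level changes: each number is an electronic reaction energy at B3LYP-D3(BJ)/def2-SVP; lower means further towards the negative; at 1.0 kcal/mol or less apart, two reaction energies are too close to call; structures are not part of the comparison: reactants and products are the gas-phase ones in both media. Taken in the gas phase, the reaction energy is -27.5 kcal/mol in the cyclopentyl member's case and -25.5 kcal/mol in the isobutyl member's: a difference of 2.0 kcal/mol, and the cyclopentyl member lies lower. In a conductor-like polarizable continuum model of toluene the cyclopentyl member shows a reaction energy of -26.8 kcal/mol, the isobutyl member one of -25.0 kcal/mol: the cyclopentyl member is lower in reaction energy by 1.8 kcal/mol. On paper, the isobutyl member's reaction forwards and the cyclopentyl member's backwards add up to an exchange, whose energy is the isobutyl member's reaction energy less the cyclopentyl member's. The shifts from the gas phase to the conductor-like model of toluene are +0.7 kcal/mol (the cyclopentyl member) and +0.5 kcal/mol (the isobutyl member); with its sign, the difference is +2.0 kcal/mol before and +1.8 kcal/mol after the change, 0.2 kcal/mol apart. From 172 reactions of this class 217 pairs were formed and counted: a pair's difference changes by a median of 0.3 kcal/mol, against 0.5 kcal/mol for a reaction energy alone, both as sizes; in eight pairs out of ten the change is 0.5 kcal/mol or less; a lower member is named in the gas phase in 144 pairs; in the conductor-like model of toluene that member stays lower in 137, gives way in none, and the call is too close in 7; this pair is part of that count. For one more pair from the class, take the difference in the conductor-like model of toluene to be its value in the gas phase: within 0.5 kcal/mol of that value eight times out of ten; in 137 of the 144 ranked pairs the lower member stays the same; one reaction energy alone shifts by 0.5 kcal/mol in the median, more than the 0.3 kcal/mol of a difference but short of double; whether the continuum model is right in itself, these counts do not say. For this pair the rule is off by 0.2 kcal/mol, a miss within the 0.5 kcal/mol that covers eight pairs in ten; and the cyclopentyl member keeps the lower reaction energy from the gas phase to the conductor-like model of toluene.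

How often such an estimate holds was counted on some computed cases of the class; for further cases it may hold less often.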